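The 4-cyanophenyl member is drawn as `N#Cc1cc[c:1]([C:6](=O)[N:5]=[N+:8]=[N-:2])cc1>>N#Cc1cc[c:1]([N:5]=[C:6]=O)cc1.[N:8]#[N:2]`, and the 2-pyridyl member as `O=[C:6]([N:5]=[N+:8]=[N-:2])[c:1]1ccccn1>>[N:2]#[N:8].O=[C:6]=[N:5][c:1]1ccccn1`. The two reactions drawn here belong to one class: read from left to right, each is a Curtius rearrangement.

In both members the reacting unit is an acyl azide. The carbonyl carbon C6 carries its oxygen, is bonded to the ring carbon C1, and is joined to the azide chain, in which N5 stands on C6, N8 is the central nitrogen and N2 is the free end. The same bonds change in both reactions: C1-N5 forms, while C1-C6 and N5-N8 break. C6-N5 rises to a double bond, and N8-N2 rises to a triple bond. The group on C6 is what differs. The 4-cyanophenyl member carries a benzene ring with a cyano group on the carbon para to C1, and the 2-pyridyl member carries a pyridine ring whose ring nitrogen is bonded directly to C1. This group stands on the reacting atoms, as its ring atom C1 gains one bond and loses another; the cyano group lies further off, and the pyridine nitrogen lies next to C1. Each reaction gives dinitrogen, made of N8 and N2, and an isocyanate, in which N5 links C1 to C6 and C6 keeps its oxygen.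

Two barriers that lie 1.0 kcal/mol or less apart count as too close to call; the level B3LYP-D3(BJ)/def2-SVP and the gas phase hold for every barrier here; one set of geometries, from B3LYP-D3(BJ)/def2-SVP, serves both kinds of energy, and the harmonic frequencies come from there too; both members' barriers are counted from the reactant at its lowest located minimum; a free energy here means 298.15 K and an ideal gas at 1 atm for every molecule. In electronic energy, the 4-cyanophenyl member has a barrier of 41.0 kcal/mol and the 2-pyridyl member one of 39.6 kcal/mol: the two lie 1.4 kcal/mol apart, and the 2-pyridyl member has the lower barrier. For the 4-cyanophenyl member the barrier in free energy is 36.1 kcal/mol, for the 2-pyridyl member it is 35.4 kcal/mol: the two lie 0.7 kcal/mol apart, too close to call. Going from electronic energy to free energy, the barrier of the 4-cyanophenyl member moves by -4.9 kcal/mol, that of the 2-pyridyl member by -4.2 kcal/mol: the gap (the 2-pyridyl member's barrier less the 4-cyanophenyl member's) goes from -1.4 kcal/mol to -0.7 kcal/mol and so moves by 0.7 kcal/mol. For the 297 pairs counted in this class, which 203 reactions make up, a gap moves by 0.4 kcal/mol in the median where a barrier moves by 3.7 kcal/mol (sizes alone), and by 0.6 kcal/mol or less in eight pairs of ten; counted over the 146 pairs whose gap is called in electronic energy: the same order in free energy in 126, the other order in none, too close to call in 20; the count holds this pair too. Should a further pair of this class come up, take the gap in electronic energy as the estimate of the gap in free energy, usually to within 0.6 kcal/mol; against a gap's 0.4 kcal/mol, a barrier's own median move is 3.7 kcal/mol: twice as much or more; none of these numbers says how accurate the harmonic treatment is. This pair's gap moves by 0.7 kcal/mol, beyond the 0.6 kcal/mol that eight of ten keep; the 2-pyridyl member has the lower barrier in electronic energy; in free energy the two are too close to call.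

How often such an estimate holds was counted on some computed cases of the class; for further cases it may hold less often.

With the geometries unchanged, a better level, ωB97M-V/def2-TZVP, gives electronic barriers of 31.9 kcal/mol for the 4-cyanophenyl member and 30.9 kcal/mol for the 2-pyridyl member.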